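The bonds to read off `C[Si](C)(C)OC[C@:6]1([Cl:4])[N:5]=[N:8]1>>C[Si](C)(C)OC[C:6][Cl:4].[N:5]#[N:8]` are C6-N5 and C6-N8: both break, and the drawn product side holds no newly formed bond between separate fragments. As drawn, from left to right, this step is a loss of dinitrogen from a diazirine to a carbene. The reactant is a single neutral molecule with a three-membered ring, made of one carbon atom and two nitrogen atoms. C6 is the ring carbon, while N5 and N8 are the ring nitrogens, joined to each other by a double bond. Each nitrogen has one bond to C6 and a double bond to the other nitrogen, and neither bears a hydrogen atom or a formal charge. C6 has four bonds as drawn: one each to N5 and N8, one to the chlorine atom Cl4, and one to a methylene carbon outside the ring. That methylene carbon bears an oxygen atom, and the oxygen is bonded to a silicon atom carrying three methyl groups: the side chain is a trimethylsilyl ether. This chain, from the methylene carbon out to the methyl groups, is drawn the same on both sides of the arrow. Cl4 stays on C6, and the methylene carbon also stays on C6. The ring is absent from the product side, where two molecules stand in place of one. N5 and N8 form dinitrogen, and N5-N8 rises from the drawn double bond to a triple bond. C6 now bears two bonds, one to Cl4 and one to the methylene carbon, and it is the neutral carbene centre of the second product. Both barriers count from the reactant at its lowest located minimum, at B3LYP-D3(BJ)/def2-SVP, with geometries and harmonic frequencies of that level, as an ideal gas at 298.15 K and 1 atm; in this class one molecule passes through the saddle point. The Gibbs free energy of activation is the electronic barrier plus the changes in zero-point energy and thermal enthalpy, plus the entropy term, which is minus the temperature times the change in entropy. A correction of -2.5 kcal/mol leads from 32.9 kcal/mol in electronic energy to 30.4 kcal/mol in free energy. One molecule keeps its translation and nearly all its rotation: the entropy term alone comes to -0.4 kcal/mol. Over 53 counted reactions of the class: a median of -2.1 kcal/mol, -2.8 kcal/mol to -1.3 kcal/mol for four in five; here it lies inside that range. A margin of 0.8 kcal/mol around the electronic barrier less 2.1 kcal/mol took in at least four in five of these reactions: keep it for a further reaction. Here: 30.8 kcal/mol with the median correction, 30.4 kcal/mol by the calculation: 0.4 kcal/mol apart, inside the margin.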